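On seeing `C[C:2](=[O:9])[SiH2:4]c1ccco1>>C[C:2][O:9][SiH2:4]c1ccco1`, the forecaster reasoned that C2 would be left with only two substituents and a lone pair, and that the product would be a singlet carbene. The step drawn here, read from left to right, is a 1,2-shift of silicon from carbon to oxygen in an acylsilane.

What should such a change cost? The forecaster thought that the oxygen lone pair would donate into the empty orbital at C2. It reasoned that this donation would make the carbene reachable at all. It judged that a carbene would still lie well above a carbonyl compound, so the step should run uphill.

Where on the path should the saddle point sit, then? The forecaster inferred that it would be late. It pictured silicon bridging C2 and O9 at that point.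

Which features of the structures should bear on the height of the barrier? The forecaster expected the methyl group on C2 to give some support to the electron-deficient carbon. It expected the furyl ring on silicon to withdraw electrons somewhat. That pull should leave silicon better able to accept partial bonding from C2 and O9 at once. Silicon's large size should lower the cost of bridging as well, and its tolerance for hypervalent bonding should do the same. From these points it guessed a figure for the barrier.

And the two bonds at the saddle point? The forecaster expected Si4-C2 to be stretched well beyond its normal length. It expected Si4-O9 to be close to a normal single bond by then. It reasoned that such a pair of lengths would belong to a product-like saddle point.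

How high is the climb? Barriers are counted from the minimum at the reactant end of the path; unless something else is named they are given in electronic energy, in the gas phase, at ωB97M-V/def2-TZVP//B3LYP-D3(BJ)/def2-SVP. The calculation gives a barrier in electronic energy above the minimum at the reactant end of the path at ωB97M-V/def2-TZVP//B3LYP-D3(BJ)/def2-SVP in the gas phase that comes to 28.0 kcal/mol. The blind forecast of 29.0 kcal/mol for the barrier in electronic energy above the minimum at the reactant end of the path at ωB97M-V/def2-TZVP//B3LYP-D3(BJ)/def2-SVP in the gas phase was 1.0 kcal/mol too high, which counts as a hit. The step as a whole carries a reaction energy of 27.1 kcal/mol in electronic energy between the minima at the two ends of the path at ωB97M-V/def2-TZVP//B3LYP-D3(BJ)/def2-SVP in the gas phase.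

What motion crosses the saddle point? The optimised structure has a single imaginary frequency of 144i cm-1. Of the stretching of the two forming and breaking bonds in the imaginary mode, Si4-C2 makes up 86%.

How long are the bonds there? Take the silicon-carbon bond, the one that breaks. The reactant end has Si4-C2 at 1.95 Å at the reactant end of the path, and the saddle point has Si4-C2 at 2.10 Å at the transition state. The forecast of 2.20 Å for Si4-C2 was 0.10 Å too long, which counts as a hit.

Now the silicon-oxygen bond, the new one. In the calculation the product end has Si4-O9 at 1.74 Å at the product end of the path, while the saddle point shows Si4-O9 at 1.81 Å at the transition state. The forecast of 1.92 Å for Si4-O9 was 0.11 Å too long, which counts as a hit.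

By bond order is meant the Wiberg bond order in the IAO basis, by charge the IAO charge, at B3LYP-D3(BJ)/def2-SVP. How far have the bonds come at the saddle point? The computed structure carries an Si4-O9 bond order of 0.49 at the transition state, an Si4-C2 bond order of 0.40 and a C2-O9 bond order of 1.56. Beside these stand the charges. Silicon carries 0.70 e on Si4 at the reactant end of the path and 0.95 e on Si4 at the transition state. Carbon C2 carries 0.15 e on C2 at the reactant end of the path and 0.05 e on C2 at the transition state. Oxygen O9 carries -0.37 e on O9 at the reactant end of the path and -0.46 e on O9 at the transition state.

Set against the whole path, Si4-O9 stands at 71% of its change in bond order, and Si4-C2 stands at 59% of its change in bond order. The two forming and breaking bonds have made 65% of their change in bond order on average. The blind forecast that the transition state would be late holds: the saddle point is late.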